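Start with what is drawn. The reactant `C1CCC([C:9]([S:6][CH2:8][CH:7]=[CH2:5])=[CH2:4])C1` is a sulfide. Sulfur S6 carries an allyl group made of C8, C7 and C5 on one side and a vinyl carbon, C9, on the other. C9 is doubly bonded to the methylene C4 and also bears a cyclopentyl ring. That five-membered ring is all saturated carbon and takes no part in the bond changes. The product `C1CCC([C:9](=[S:6])[CH2:4][CH2:5][CH:7]=[CH2:8])C1` is a thioketone with a butenyl chain.

Going from one drawing to the other, C4-C5 forms and S6-C8 breaks. C9-S6 rises to a double bond and C8-C7 rises to a double bond. C4-C9 drops to a single bond, and C7-C5 drops to a single bond. The six reacting atoms make a ring of six at the transition state, and the calculation finds it in a chair shape.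

What would one say from the structures alone? The forecaster reasoned that six atoms in a closed loop would trade their bonds in a single event with a single transition state. The forecaster thought that bonds from sulfur to carbon are long and weak, so it expected S6-C8 to start to go before C4-C5 builds up. The forecaster argued that the new carbon-sulfur double bond is weak, so the driving force should be moderate and the transition state should sit near the middle of the path. For the barrier, the forecaster judged that the weak carbon-sulfur bond would save some cost against the oxygen analogue, while the thiocarbonyl would give back less energy.

Now the path itself, from the reactant end. Two conventions come beforehand: energies are given in electronic energy at B3LYP-D3(BJ)/def2-SVP in the gas phase, unless something else is named, and a barrier is counted from the minimum at the reactant end of the path. Also, the bond orders are of Wiberg's kind, in the IAO basis.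

The two things to watch are the gap between C4 and C5 and the length of the sulfur-allyl bond. On the way up, 24% into the stretch of the path in which the bonds change, the electronic energy at B3LYP-D3(BJ)/def2-SVP in the gas phase stands at 12.6 kcal/mol above the minimum at the reactant end of the path; C4-C5 is 2.43 Å long (bond order 0.15), S6-C8 is 2.13 Å long (0.74).

Where is the top? The transition state comes at 46% of the stretch of the path in which the bonds change. The height there comes out as a 17.7 kcal/mol barrier in electronic energy above the minimum at the reactant end of the path at B3LYP-D3(BJ)/def2-SVP in the gas phase. A single-point energy on the same geometry gives a 24.7 kcal/mol barrier in electronic energy above the minimum at the reactant end of the path at ωB97M-V/def2-TZVP//B3LYP-D3(BJ)/def2-SVP in the gas phase. On the height of the climb, the blind forecast of 25.0 kcal/mol for the barrier in electronic energy above the minimum at the reactant end of the path at B3LYP-D3(BJ)/def2-SVP in the gas phase was 7.3 kcal/mol too high. The blind forecast that the transition state would be central holds: judged by how far the bond changes have come, the transition state is central.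

Next, look at how the two sigma bonds are timed. S6-C8 reaches half of its change at 45% of the stretch of the path in which the bonds change, and C4-C5 reaches half of its change at 51% of that stretch. As for the sequence, the blind forecast that S6-C8 would change before C4-C5 along the path has the numbers leaning in its favour: they put S6-C8 ahead, though not by enough on every measure for a firm call.

The remaining thing to check is the product side, with the same two distances in view. Close to the end, 98% into the stretch of the path in which the bonds change, the electronic energy at B3LYP-D3(BJ)/def2-SVP in the gas phase stands at 1.0 kcal/mol below the minimum at the reactant end of the path; C4-C5 is 1.58 Å long (bond order 0.93), S6-C8 is 2.85 Å long (0.06).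

With regard to the number of stages, the blind forecast that the path would run in one stage holds: the path runs in one stage.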